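How far along its path does the saddle point of this step lie, and where does that place stand among the steps of its class?

At the reactant end of the path, before any bond has started to change, the step is drawn as `O=[C:4]1[CH:8]=[C:6](Cl)[C@H:2]1c1ccncc1>>O=[C:4]=[CH:8]/[C:6](Cl)=[CH:2]/c1ccncc1`. As drawn, from left to right, this step is an electrocyclic ring opening of a cyclobutenone to a vinylketene.

Take the reactant atom by atom. It holds one four-membered ring, built of carbon atoms alone. C4 is the carbonyl carbon: it carries the oxygen and is singly bonded to both C8 and C2. C8 bears one hydrogen and is doubly bonded to C6. C6 carries the chlorine and is singly bonded to C2. C2 bears one hydrogen and a pyridine ring, attached through the carbon opposite the nitrogen. C2 is also the one saturated ring carbon and the one stereocentre of the reactant. The groups at the reacting atoms are thus the carbonyl oxygen on C4, the chlorine on C6 and the pyridine ring on C2, with a hydrogen on C8 and a second hydrogen on C2. C6, with its chlorine, is a direct neighbour of C2, and C4, with its oxygen, is the other neighbour of C2.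

Of the four bonds that change, one breaks and three change their order. C4-C2 breaks, and the ring opens. C4-C8 rises to a double bond. C6-C2 rises to a double bond. C8-C6 drops to a single bond. No new bond forms between atoms that were apart in the reactant.

The product is an open chain of the same four carbons, in the sequence C4, C8, C6, C2. C4 has double bonds to the oxygen and to C8, which make up the ketene unit. C8 keeps its hydrogen and is singly bonded to C6. C6 keeps its chlorine and is doubly bonded to C2. C2 keeps its hydrogen and the pyridine ring, and it ends the chain as the vinyl carbon that carries that ring. C4 and C2, bonded in the reactant, have no bond between them in the product. The pyridine ring stands outside the bonds that change, and so does the carbon-chlorine bond.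

A bond's progress is the share made of its change in Wiberg bond order from end to end of the path; the energies, electronic, in the gas phase, at B3LYP-D3(BJ)/def2-SVP, count from the minimum at the reactant end of the path. The step has a barrier of 18.1 kcal/mol and a reaction energy of -4.2 kcal/mol. The saddle point has C4-C2 at 2.14 Å (bond order 0.38). There the breaking bond has come 59% of its way; in its class, 632 steps computed alike, the median is 59% and eight of ten lie between 56% and 63%: this step lies inside that span. Cut in two at their median reaction energy, -1.5 kcal/mol, these steps part so: the half with the lower reaction energies has its saddle points at a median of 58%, the other half at 60%: in this class the bonds have come less far at the saddle points of the steps with the lower reaction energies; this step is of the half with the lower reaction energies. Its class beside two others computed alike, in the order of their median reaction energies; each gives that median and the median of how far the bonds have come at the saddle points: 223 steps of the kind a 1,3-dipolar cycloaddition of a nitrone to an alkyne: -43.3 kcal/mol, 31%; 209 steps of the kind a four-electron ring opening of a 2H-oxete: -27.6 kcal/mol, 48%; this step's own class, 632 steps: -1.5 kcal/mol, 59%. Within 4 points of the median of this step's class: there lie eight of ten or more of its steps, and so much a next step of the class has to allow for; less far the lower that next step's reaction energy.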